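`C/[CH:10]=[CH:3]\CO.C1CC1[C:9](=[O:4])[O:1][OH:5]`

I start with what stays the same. Both reactions use the oxidant `C1CC1[C:9](=[O:4])[O:1][OH:5]`, and in both it meets a double bond C10-C3 with a methyl group on C10. I write out one case in full: `C/[CH:10]=[CH:3]\CO.C1CC1[C:9](=[O:4])[O:1][OH:5]>>C[C@H:10]1[C@@H:3](CO)[O:5]1.C1CC1[C:9]([OH:4])=[O:1]`. I read off the changes. C10-O5 forms and C3-O5 forms. O5-O1 breaks and O5-H5 breaks, while H5-O4 forms. C10-C3 drops to a single bond, C9-O4 drops to a single bond, and O1-C9 rises to a double bond. The product is a three-membered ring holding one oxygen, `C[C@@H]1O[C@@H]1CO`, beside the acid `O=C(O)C1CC1`.

Now the one change. The group on C3 is hydroxymethyl in `C/[CH:10]=[CH:3]\CO` and propanoyl in `CCC(=O)/[CH:3]=[CH:10]\C`. It sits directly on an atom that gains a bond. I fix my questions. What does this group do to the barrier? Does it touch C3-O5 alone, or does C10-O5 move too? Does the hydrogen transfer respond? What charge sits on each carbon of the double bond?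

I need the energy convention now. The setting, unless another is named: electronic energy, ωB97M-V/def2-TZVP//B3LYP-D3(BJ)/def2-SVP, the gas phase, with a barrier measured from the separated molecules. I take the barrier. In the calculation, going from the hydroxymethyl member to the propanoyl member raises the barrier in electronic energy above the separated molecules at ωB97M-V/def2-TZVP//B3LYP-D3(BJ)/def2-SVP in the gas phase by 8.0 kcal/mol, from 17.7 kcal/mol to 25.7 kcal/mol.

On to the two transition states. Charges are IAO charges and bond orders are Wiberg bond orders in the IAO basis, at B3LYP-D3(BJ)/def2-SVP. I place them on the path: the transition state is early in both members.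

The group stands on C3. The bond to ask about next is C3-O5. C3-O5 at the transition state of the propanoyl member, 2.11 Å, is longer than that bond at the transition state of the hydroxymethyl member, 2.07 Å. I move to the other end of the double bond. C10-O5 at the transition state of the propanoyl member, 1.97 Å, is shorter than that bond at the transition state of the hydroxymethyl member, 2.23 Å. I set the two new bonds side by side within each member. C3-O5 at the transition state of the hydroxymethyl member, 2.07 Å, is shorter than C10-O5, 2.23 Å. C10-O5 at the transition state of the propanoyl member, 1.97 Å, is shorter than C3-O5, 2.11 Å.

Now the peroxide bond, O5-O1. O5-O1 at the transition state of the hydroxymethyl member, 1.81 Å, is shorter than that bond at the transition state of the propanoyl member, 1.85 Å. Then the hydrogen on its way to O4. H5-O4 at the transition state of the hydroxymethyl member, 1.76 Å, is longer than that bond at the transition state of the propanoyl member, 1.58 Å.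

How far has each bond come? I take the hydroxymethyl member. O5-O1 is further along than C10-O5 at the transition state of the hydroxymethyl member, and at the transition state of the hydroxymethyl member, C10-O5 is further along than H5-O4. I turn to the propanoyl member. O5-O1 is further along than C3-O5 at the transition state of the propanoyl member, and H5-O4 and O5-H5 are about equally far along at the transition state of the propanoyl member.

Where does the step end? The reaction energy in electronic energy between the separate, relaxed molecules of the two sides at ωB97M-V/def2-TZVP//B3LYP-D3(BJ)/def2-SVP in the gas phase for the propanoyl member, -49.6 kcal/mol, is higher than that for the hydroxymethyl member, -54.5 kcal/mol. I check the level used for the geometries. The barrier in electronic energy above the separated molecules at B3LYP-D3(BJ)/def2-SVP in the gas phase for the hydroxymethyl member, 4.0 kcal/mol, is lower than that for the propanoyl member, 13.1 kcal/mol.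

Now the charges. The two members are about the same in the charge on O5, the charge on H5, the charge on O1 and the charge on O4, all at the transition state. I look at the carbons of the double bond. The charge on C3 at the transition state of the hydroxymethyl member, -0.06 e, is more positive than that at the transition state of the propanoyl member, -0.13 e. On C10, the charge on C10 at the transition state of the hydroxymethyl member, -0.04 e, is more negative than that at the transition state of the propanoyl member, 0.04 e. Does this charge go along with the barrier?

In this pair the lower barrier in electronic energy above the separated molecules at ωB97M-V/def2-TZVP//B3LYP-D3(BJ)/def2-SVP in the gas phase goes with the more negative charge on C10 at the transition state.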